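In `CN(C)C(=O)C[C@@:7]1([F:5])[N:6]=[N:2]1>>CN(C)C(=O)C[C:7][F:5].[N:6]#[N:2]`, two bonds have to break, C7-N6 and C7-N2, and none has to form. As drawn, from left to right, this step is a loss of dinitrogen from a diazirine to a carbene.

The reactant `CN(C)C(=O)C[C:7]1([F:5])[N:6]=[N:2]1` is a three-membered ring with a double bond inside it. Both breaking bonds start at C7, which also carries F5 and a methylene group leading on to the dimethylamide group. N6 and N2 stay joined and leave as one molecule, their link drawn double on the left and triple on the right. Two questions stand open: do C7-N6 and C7-N2 stretch alike, and how far have they gone at the saddle point?

The optimised ring has a C7-N6 distance of 1.44 Å at the reactant end of the path and a C7-N2 distance of 1.43 Å. The saddle point, with a single imaginary frequency of 542i cm-1, has lengths of 1.72 Å for C7-N6 and 2.00 Å for C7-N2 at the transition state.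

How much of each bond has gone by then? The bond orders are of Wiberg's kind, in the IAO basis and the charges are IAO charges, at B3LYP-D3(BJ)/def2-SVP. C7-N6 has made 31% of its change in bond order at the transition state, and C7-N2 has made 44% of its change in bond order.

Where does that place the saddle point between reactant and products? The two breaking bonds have made 37% of their change in bond order on average, and the saddle point is early.

Does an intermediate lie on the way to the products? The path runs in one stage.

What happens to the charge on the carbon that loses both ring bonds? The path runs from C7 with a charge of 0.43 e at the reactant end of the path to C7 with a charge of 0.22 e at the transition state.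

How high is the climb to this saddle point? The setting, unless another is named: electronic energy, ωB97X-D/def2-TZVP//B3LYP-D3(BJ)/def2-SVP, the gas phase; a barrier is measured from the reactant at its lowest located minimum. The calculation puts the step at a 38.0 kcal/mol barrier at ωB97X-D/def2-TZVP//B3LYP-D3(BJ)/def2-SVP in the gas phase, in electronic energy, above the reactant at its lowest located minimum.

And where does the step end, with the carbene and dinitrogen apart? It ends at a 9.4 kcal/mol reaction energy at ωB97X-D/def2-TZVP//B3LYP-D3(BJ)/def2-SVP in the gas phase, in electronic energy, between the separate, relaxed molecules of the two sides.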